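How high is the barrier of `FC(F)(F)/[CH:8]=[CH:1]/[CH:3]=[CH2:2].Fc1c(F)c(F)c(C[CH:9]=[O:6])c(F)c1F>>Fc1c(F)c(F)c(C[C@H:9]2[C@H:8](C(F)(F)F)[CH:1]=[CH:3][CH2:2][O:6]2)c(F)c1F`, and what does its transition state look like?

Here is the first thought of a forecaster who saw only the structures: the trifluoromethyl group on C8 should lower the nucleophilicity of the diene.

As drawn, from left to right, this step is a hetero-Diels-Alder reaction of a diene with a heterodienophile.

Partner A is `[CH2:2]=[CH:3]/[CH:1]=[CH:8]/C(F)(F)F`, which bears C1, C2, C3 and C8, and partner B is `[O:6]=[CH:9]Cc1c(F)c(F)c(F)c(F)c1F`, which bears O6 and C9.

Let us read the drawing together before we go on. C8 carries the trifluoromethyl group, and C2 is the bare methylene end of the diene. C9 is the aldehyde carbon, double-bonded to O6 and carrying the pentafluorobenzyl group. Two bonds form in the drawn step, C8-C9 and C2-O6, and the product holds a ring of six atoms: O6, C2, C3, C1, C8 and C9. In that product C8-C1 and C3-C2 have dropped to single bonds, C1-C3 has risen to a double bond, and C9-O6 has dropped to a single bond. The path we are discussing is the exo one.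

Now back to the forecaster, who had to reason from this drawing alone. The forecaster judged that the aldehyde carbonyl would be unactivated as well, with no conjugation to help it. It concluded that both molecules would be electron-poor and that the frontier orbital gap would be wide. The forecaster reasoned that a wide gap would push the barrier up. The forecaster expected a reaction energy close to thermoneutral. It reasoned that this and a high barrier would put the transition state around the middle of the path. The forecaster reasoned that C9 would act as the electrophilic end and C8 as its nucleophilic partner, so that C8-C9 would be the tighter contact and C2-O6 distinctly longer. It expected the groups on C8 and C9 to stretch C8-C9 somewhat.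

Now we can turn to the calculation and take one question at a time. Start with the form of the path: the path runs in one stage. The saddle point on that path carries a single imaginary frequency of 542i cm-1.

What do the two forming bonds look like there? The optimised structure has C8-C9 at 2.21 Å at the transition state. The forecast of 2.10 Å for C8-C9 proved 0.11 Å too short, which counts as a hit. The other contact shows C2-O6 at 1.91 Å. The forecast of 2.50 Å for C2-O6 proved 0.59 Å too long. As a yardstick, the calculation places C8-C9 at 1.54 Å at the product end of the path and C2-O6 at 1.41 Å.

Lengths are one measure, and electrons give us another. For this next question, bond orders are Wiberg bond orders in the IAO basis and charges are IAO charges, at B3LYP-D3(BJ)/def2-SVP. The two new bonds come to a C8-C9 bond order of 0.39 at the transition state and a C2-O6 bond order of 0.44. C8-C9 stands at 40% of its change in bond order, and C2-O6 stands at 45% of its change in bond order. On where the saddle point lies along the path, the blind forecast that the transition state would be central holds: the transition state is central. At the transition state, C2-O6 and C8-C9 are about equally far along, with a synchronicity of 0.95 at the transition state. In the motion across the saddle, C8-C9 makes up 45% of the stretching of the two forming bonds in the imaginary mode, and C2-O6 makes up 55% of the stretching of the two forming bonds in the imaginary mode.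

The bonds of the old diene frame deserve a look too, since the drawing says they must reorganise. There the calculation has a C1-C3 bond order of 1.45 at the transition state, a C8-C1 bond order of 1.40 and a C3-C2 bond order of 1.39. At the carbonyl, the figure is a C9-O6 bond order of 1.46.

Next, the frontier orbitals and the charge. For the orbitals, the gap from the HOMO of partner A to the LUMO of partner B at B3LYP-D3(BJ)/def2-SVP, 5.6 eV, and the gap from the HOMO of partner B to the LUMO of partner A at B3LYP-D3(BJ)/def2-SVP, 5.5 eV, are about the same. Charge moves across as well: partner A has given up 0.10 e of charge at the transition state, and partner B has taken up 0.10 e of charge at the transition state. At the methylene end, the calculation has C2 with a charge of -0.26 e at the reactant end of the path and C2 with a charge of -0.10 e at the transition state.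

That leaves the energies, so let us fix the terms. What follows is electronic energy at ωB97M-V/def2-TZVP on geometries from B3LYP-D3(BJ)/def2-SVP in the gas phase, with each barrier counted from the separated molecules, wherever nothing else is named. What does it cost each molecule to take on its shape at the saddle point? For that bending, the electronic distortion energy of partner A at B3LYP-D3(BJ)/def2-SVP in the gas phase, 28.3 kcal/mol, is larger than that of partner B, 13.3 kcal/mol. The other side of the ledger is an electronic interaction energy of -22.8 kcal/mol between the two distorted partners at the transition state at B3LYP-D3(BJ)/def2-SVP in the gas phase. For the step as a whole, the calculation arrives at a reaction energy that comes to -27.7 kcal/mol between the separate, relaxed molecules of the two sides, in electronic energy at ωB97M-V/def2-TZVP//B3LYP-D3(BJ)/def2-SVP in the gas phase. At this level, the step runs further downhill than the forecaster's guess of a reaction energy close to thermoneutral.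

Last comes the question you asked first. One figure for the climb is a barrier that comes to 18.9 kcal/mol above the separated molecules, in electronic energy at B3LYP-D3(BJ)/def2-SVP in the gas phase. The figure that answers your question is a barrier that comes to 26.6 kcal/mol above the separated molecules, in electronic energy at ωB97M-V/def2-TZVP//B3LYP-D3(BJ)/def2-SVP in the gas phase. The blind forecast of 30.0 kcal/mol for the barrier in electronic energy above the separated molecules at ωB97M-V/def2-TZVP//B3LYP-D3(BJ)/def2-SVP in the gas phase proved 3.4 kcal/mol too high.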